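Every bond survives this step, and each molecule ends drawn as it began. The cases are `C(c1ccc(c(O)c1)O)[CH2:8][C:7]([N:2]1[CH2:4]C[CH2:5][C@H:9]1[C:10]([NH:3]O)=[O:1])=[O:6]` (molecule A) and `c1c(cccc1)NC(/C=[CH:14]/[C:16]([N:12]1[CH2:13]/C(C(/C([CH2:15]1)=C/c1ccccc1)=O)=C\c1ccccc1)=[O:11])=O` (molecule B). In each the step is a turn around the carbon-nitrogen bond in a tertiary amide. At the moving part the drawings share a carbonyl carbon bonded to a ring nitrogen, and that nitrogen holds a ring carbon on either hand, C4 and C9 in molecule A, C13 and C15 in molecule B. The neural network potential OrbMol v2 gave both energies and geometries. They part in what surrounds the axis. In molecule A the pyrrolidine ring bears a hydroxamic acid group at C9, whereas C4 carries hydrogens alone, and C7 carries a saturated chain that starts at C8 and leads to a dihydroxyphenyl ring. In molecule B the ring is a piperidinone, and it reads alike from C13 and from C15 out to the ketone, each path passing a benzylidene-bearing carbon, while C16 carries the alkene carbon C14, which leads on to an anilide.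

C9 and C4 of molecule A trade places: C9 is on the side of O6 at the start, C4 at the end. The dihedral angle O6-C7-N2-C4 of molecule A goes from about 175° at the start to 57° at the transition state and to about -5° at the end; at the start the dihedral angle O6-C7-N2-C9 of molecule A is about 10°, at the transition state -65°, at the end about -165°. At the transition state both groups on N2 of molecule A lean toward O6, one on each face of the carbonyl plane. C7-N2 of molecule A goes from 1.35 Å at the start to 1.45 Å at the transition state and to 1.36 Å at the end. The angle sum at N2 of molecule A moves from 358° through about 335° in the transition state to 358°. C7-O6 of molecule A is 1.23 Å at the start, 1.20 Å at the transition state and 1.22 Å at the end. H3 belongs to the nitrogen attached to C10, and its place relative to the amide can be traced from both ends of that amide. The distance H3···O6 of molecule A goes from 2.0 Å at the start to 4.3 Å in the transition structure and to 3.7 Å at the end. At the saddle point the distance H3···N2 of molecule A comes to 2.3 Å; it is 2.9 Å at the start and 2.5 Å at the end. A turn about C10-C9 of molecule A comes with the motion: the dihedral angle O1-C10-C9-C5 of molecule A goes from about 15° at the start to -72° at the saddle point and to about -65° at the end. A turn about C7-C8 of molecule A comes with the motion. A single way over the top was computed in each molecule, and others may exist. The side of O11 of molecule B is held by C15 at the start and by C13 at the end. At the start C16-N12 of molecule B is 1.38 Å, at the saddle point 1.44 Å, at the end 1.38 Å. C14-C16 of molecule B turns as well on the way.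

The scale is gas-phase electronic energy, from the first minimum. The profiles open with a climb of 21.4 kcal/mol to the saddle point for molecule A and a barrier of 16.1 kcal/mol for molecule B. One starting conformer of each molecule was followed. The step of molecule A ends 2.4 kcal/mol above its start, which leaves a return barrier of molecule A of 19.0 kcal/mol. The potential aims to copy ωB97M-V in def2-TZVPD. The end minus the start of molecule B comes to 0.0 kcal/mol, and the two count as level. The barrier of molecule A is 5.3 kcal/mol higher than that of molecule B. Around the axis the neighbours are unlike: a hydroxamic acid group and a saturated chain on one side of the comparison, a piperidinone and an alkene on the other. These are different molecules, so a gap in barrier need not come from the axis alone.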